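`C/[N:9]=[CH:3]/[CH:8]=[CH:2]\[O:7][Si:5](C)(C)C1CC1`

Two methyl groups and a cyclopropyl group sit on Si5, a methyl group sits on N9, and C2, C3 and C8 each bear one hydrogen, as the reaction drawn here has it: `C/[N:9]=[CH:3]/[CH:8]=[CH:2]\[O:7][Si:5](C)(C)C1CC1>>C[N:9](/[CH:3]=[CH:8]\[CH:2]=[O:7])[Si:5](C)(C)C1CC1`. The step drawn here, read from left to right, is a 1,5-shift of a silyl group from oxygen to nitrogen. On the left stands `C/[N:9]=[CH:3]/[CH:8]=[CH:2]\[O:7][Si:5](C)(C)C1CC1`, an open chain that runs from N9 through C3, C8 and C2 to O7. N9 is an imine nitrogen with its methyl group at one end of that chain, and O7, at the other end, links C2 to the silicon atom. On the right stands `C[N:9](/[CH:3]=[CH:8]\[CH:2]=[O:7])[Si:5](C)(C)C1CC1`, an aldehyde with C2 as its carbonyl carbon and O7 as its carbonyl oxygen. At the far end of its chain lies an amine nitrogen, N9, with three single bonds: to the methyl group, to C3 and to the silicon atom. The new bond on the product side is N9-Si5, and the bond that is gone is O7-Si5. Along the chain, the drawn bonds exchange their places: N9-C3 drops to a single bond, C3-C8 rises to a double bond, C8-C2 drops to a single bond, and C2-O7 rises to a double bond. The comparison is of electronic energies in the gas phase; a reaction energy is the difference between the reactant and the product, each at its lowest located minimum; one set of geometries, optimised at B3LYP-D3(BJ)/def2-SVP, serves both levels. The reaction energy of this step is 1.1 kcal/mol at B3LYP-D3(BJ)/def2-SVP, 5.1 kcal/mol at B3LYP-D3(BJ)/def2-TZVP: a shift of +4.0 kcal/mol. Among the 38 steps counted for this class, the same change of level shifts the reaction energy by +1.5 kcal/mol in the median, by +1.1 kcal/mol to +2.2 kcal/mol in eight of ten; this step is not among those counted; it lies over that span. For a further step in this class, the class's rule gives that step's reaction energy at B3LYP-D3(BJ)/def2-TZVP as the one at B3LYP-D3(BJ)/def2-SVP plus 1.5 kcal/mol, give or take 0.7 kcal/mol, that span's farthest reach from its median; the margin tells how well the one level can stand in for the other in this class, not how accurate either is. For this step the rule yields 1.1 kcal/mol plus 1.5 kcal/mol, that is 2.6 kcal/mol, where B3LYP-D3(BJ)/def2-TZVP gives 5.1 kcal/mol; the difference, 2.5 kcal/mol, is outside the margin; without the median shift the two values lie 4.0 kcal/mol apart.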